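The groups at the reacting atoms can be read off the reaction as drawn, `c1ccc([CH:5]=[N+:1]=[N-:2])cc1.FC(F)C[C:4]#[CH:8]>>FC(F)C[C:4]1=[CH:8][N:2]=[N:1][C@H:5]1c1ccccc1`. As drawn, from left to right, this step is a 1,3-dipolar cycloaddition of a diazo compound to an alkyne.

On the left stand two molecules. The diazo compound has its carbon, C5, bonded to one hydrogen and to a phenyl ring, and its chain runs from C5 through N1 to the end nitrogen, N2. N1 bears the formal positive charge and N2 the formal negative charge. The alkyne has a triple bond between C4 and C8. C8 is the terminal carbon and bears one hydrogen. C4 bears a methylene group, and that methylene is bonded to a difluoromethyl group, whose carbon holds two fluorines and one hydrogen.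

On the right stands one neutral molecule with a ring of five atoms, three carbons and two nitrogens. Round the ring the sequence is C5, N1, N2, C8, C4. Two bonds form: C5-C4 joins the diazo carbon to the substituted alkyne carbon, and N2-C8 joins the end nitrogen to the terminal alkyne carbon. C5-N1, double in the diazo compound, drops to a single bond. C4-C8, triple in the alkyne, is a double bond in the ring. The two ring nitrogens are joined by a double bond and carry no formal charge. C5 has four different neighbours in the product: hydrogen, the phenyl ring, N1 and C4, and the product is drawn with one defined configuration at that carbon.

A reaction energy is the difference between the separate, relaxed molecules of the two sides; the two levels differ in how the energy is computed, not in the structures: the geometries are those of B3LYP-D3(BJ)/def2-SVP; electronic energies in the gas phase are used throughout. From B3LYP-D3(BJ)/def2-SVP to B3LYP-D3(BJ)/def2-TZVP this step's reaction energy goes from -51.8 kcal/mol to -45.3 kcal/mol, a shift of +6.5 kcal/mol. For this class (479 counted steps), the shift has a median of +5.4 kcal/mol, eight of ten from +4.5 kcal/mol to +7.5 kcal/mol; among those counted, this step lies inside that span. As to a further step of the class, the class's rule gives that step's reaction energy at B3LYP-D3(BJ)/def2-TZVP as the one at B3LYP-D3(BJ)/def2-SVP plus 5.4 kcal/mol, give or take 2.1 kcal/mol, as far as that span reaches from the median; that margin is on the change of level alone. Worked on this step, -51.8 kcal/mol plus 5.4 kcal/mol makes -46.4 kcal/mol, against -45.3 kcal/mol at B3LYP-D3(BJ)/def2-TZVP, 1.1 kcal/mol away, inside the margin. B3LYP-D3(BJ)/def2-TZVP puts this step's reaction energy too high: on the same geometries ωB97M-V/def2-TZVP gives -54.0 kcal/mol.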